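Start with what you can read off the drawing, and take the reaction as it stands: `C[C:1](=[O:2])/[CH:4]=[C:8](/C(F)(F)F)[CH3:7]>>C/[C:1]([OH:2])=[CH:4]/[C:8](C(F)(F)F)=[CH2:7]`. Go through the reacting atoms one at a time. O2 is the carbonyl oxygen, double-bonded to C1. C1 also carries a methyl group, and its other neighbour is C4, which has one hydrogen of its own. C4 is double-bonded to C8. C8 holds two groups: a trifluoromethyl group and the methyl carbon C7. C7 carries three hydrogens, and H7 is one of them. The chain of atoms you need runs O2, C1, C4, C8, C7, with H7 sitting on C7 at its end.

Now read the right-hand side. The former H7 stands on O2, and C7 has become a methylene end. The trifluoromethyl group is still on C8, and the methyl group is still on C1. Keep your eye on H7: it is the atom that changes its neighbour, from C7 to O2. Compare the two sides: H7-O2 forms and H7-C7 breaks. C7-C8 rises to a double bond, C4-C1 rises to a double bond, C8-C4 drops to a single bond, and C1-O2 drops to a single bond. As drawn, from left to right, this step is a [1,5] sigmatropic shift of hydrogen from a methyl group, cis to the carbonyl group, to the oxygen of an enone or enal, giving a dienol.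

Now we walk along the path, and you need two conventions for the walk. Barriers are counted from the minimum at the reactant end of the path; unless something else is named they are given in electronic energy, in the gas phase, at B3LYP-D3(BJ)/def2-SVP. The bond orders are of Wiberg's kind, in the IAO basis. The path runs in one stage.

Begin with H7-O2 and H7-C7. In the calculation, at 1% of the stretch of the path in which the bonds change the electronic energy at B3LYP-D3(BJ)/def2-SVP in the gas phase is 11.1 kcal/mol above the minimum at the reactant end of the path, with H7-O2 at 1.81 Å (bond order 0.05), H7-C7 at 1.10 Å (0.87). How high is the climb over the whole step? The calculation gives a 29.3 kcal/mol barrier in electronic energy above the minimum at the reactant end of the path at B3LYP-D3(BJ)/def2-SVP in the gas phase. Beside it stands a 32.1 kcal/mol barrier in electronic energy above the minimum at the reactant end of the path at ωB97M-V/def2-TZVP//B3LYP-D3(BJ)/def2-SVP in the gas phase. Where does that summit sit on the path? The transition state lies at 40% of the stretch of the path in which the bonds change. How far have the forming and breaking bonds come there? The two forming and breaking bonds have made 53% of their change in bond order at the transition state, on average: by that measure (under 40% early, over 60% late) it is central; where it lies on the way, in per cent of the stretch, is another measure. Now return to H7-O2 and H7-C7. At 40% of the stretch of the path in which the bonds change the electronic energy at B3LYP-D3(BJ)/def2-SVP in the gas phase is 29.3 kcal/mol above the minimum at the reactant end of the path, with H7-O2 at 1.24 Å (bond order 0.43), H7-C7 at 1.40 Å (0.42). The point at 40% of that stretch is not the path's end: its energy stands 19.1 kcal/mol above the minimum at the product end of the path. The step as a whole carries a 10.2 kcal/mol reaction energy in electronic energy between the minima at the two ends of the path at B3LYP-D3(BJ)/def2-SVP in the gas phase.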